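Notes on one saddle point, reaction as drawn: `c1cc[n:2]c(C2CC2)c1.C[C:5]1(C(F)(F)F)[O:7][O:1]1>>c1cc[n+:2]([O-:7])c(C2CC2)c1.C[C:5](C(F)(F)F)=[O:1]`.

N2-O7 has to form, while O7-O1 and O7-C5 both have to break, and O1-C5 rises to a double bond. O7 ends up on N2, with a formal plus charge on N2 and a formal minus charge on O7 in the product. The pyridine ring keeps its cyclopropyl group on the carbon next to N2, and the methyl and trifluoromethyl groups stay on C5. The step drawn here, read from left to right, is an oxidation of a pyridine at nitrogen to its N-oxide by a dioxirane.

So how high is the barrier of this one saddle point? In which kind of energy, and counted from which starting point? How far apart do those numbers lie?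

Convention for these notes: energies are given in electronic energy at ωB97M-V/def2-TZVP//B3LYP-D3(BJ)/def2-SVP in the gas phase and a barrier is counted from the separated molecules, unless something else is named. On that footing the calculation gives a barrier that comes to 13.2 kcal/mol above the separated molecules, in electronic energy at ωB97M-V/def2-TZVP//B3LYP-D3(BJ)/def2-SVP in the gas phase.

Zero-point energy is the next kind to look at, and here the computed result is a barrier that comes to 13.5 kcal/mol above the separated molecules, in electronic energy with zero-point energy at ωB97M-V/def2-TZVP//B3LYP-D3(BJ)/def2-SVP in the gas phase. For enthalpy, the calculation has a barrier that comes to 13.4 kcal/mol above the separated molecules, in enthalpy at ωB97M-V/def2-TZVP//B3LYP-D3(BJ)/def2-SVP in the gas phase. Then free energy: the calculation lands on a barrier that comes to 26.5 kcal/mol above the separated molecules, in free energy (harmonic, 1 atm) at ωB97M-V/def2-TZVP//B3LYP-D3(BJ)/def2-SVP in the gas phase.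

Grimme's treatment of low modes gives each vibration an entropy between that of a harmonic oscillator and that of a free rotor, the softer the vibration the closer to the rotor, while zero-point energy and enthalpy stay harmonic. That treatment yields a barrier that comes to 27.3 kcal/mol above the separated molecules, in free energy (low modes after Grimme, 1 atm) at ωB97M-V/def2-TZVP//B3LYP-D3(BJ)/def2-SVP in the gas phase.

The standard state is the last thing to vary here. Switching it brings a barrier that comes to 24.6 kcal/mol above the separated molecules, in free energy (harmonic, 1 M) at ωB97M-V/def2-TZVP//B3LYP-D3(BJ)/def2-SVP in the gas phase. Keeping that standard state and the Grimme treatment leaves a barrier that comes to 25.4 kcal/mol above the separated molecules, in free energy (low modes after Grimme, 1 M) at ωB97M-V/def2-TZVP//B3LYP-D3(BJ)/def2-SVP in the gas phase.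

From where is the barrier counted? Counted from the complex of the two partners the barrier in electronic energy at B3LYP-D3(BJ)/def2-SVP in the gas phase is 6.1 kcal/mol higher than counted from the separated molecules. Keep basis-set superposition in mind: with a double-zeta basis, partners that sit close use each other's basis functions, so the complex and the saddle point both come out a few kcal/mol too low relative to the separated molecules. For that other starting point the calculation reaches a barrier that comes to 16.6 kcal/mol above the complex of the two partners, in electronic energy at ωB97M-V/def2-TZVP//B3LYP-D3(BJ)/def2-SVP in the gas phase. In free energy the same zero carries a barrier that comes to 18.5 kcal/mol above the complex of the two partners, in free energy (harmonic, 1 M) at ωB97M-V/def2-TZVP//B3LYP-D3(BJ)/def2-SVP in the gas phase.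

Where does the step lead? The step has a reaction energy that comes to -30.6 kcal/mol between the minima at the two ends of the path, in electronic energy at ωB97M-V/def2-TZVP//B3LYP-D3(BJ)/def2-SVP in the gas phase. The path also has a reaction energy that comes to -36.8 kcal/mol between the minima at the two ends of the path, in electronic energy at B3LYP-D3(BJ)/def2-SVP in the gas phase.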